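How high is the barrier for this step? I turn to the drawing. `[Pd:2]<-1(<-[P:6](C2CCCCC2)(C2CCCCC2)C2CCCCC2)([c:1]2cncc(C(=O)Nc3ncc(C)s3)n2)([Br:4])<-[CH2:5]=[CH2:3]1>>[Pd:2]<-12(<-[P:6](C3CCCCC3)(C3CCCCC3)C3CCCCC3)([Br:4])<-[c:1]3([CH2:5][CH2:3]2)[cH]1ncc(C(=O)Nc1ncc(C)s1)n3`. The source of both energies and geometries is OrbMol v2, a neural network potential. I read the metal first. It is Pd2. A pyrazine ring sits on Pd2 through C1. That ring carries an amide, and the amide nitrogen bears a methylthiazole ring. The ethene unit, C3 and C5, sits side-on at the same metal. In the starting complex Pd2 bears tricyclohexylphosphine and bromide. Now I can name the event. The step is the shift of an aryl carbon from palladium to a bound alkene. Which atoms move? In the drawing C1-C5 forms while Pd2-C5 breaks and Pd2-C1 loosens. I look at the end of the drawing too. There C3 is bonded to Pd2 and to C5, and C5 is bonded to C1.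

The drawing leaves me some questions. What stands opposite what on Pd2? On Pd2, C1 lies opposite Br4 at the start and C3 opposite P6 at the end; forms with the ligands rearranged were not computed. Does the alkene need turning before the step? At the start the alkene already lies in the plane of the other ligands, and the cost of turning it from an upright form is not counted. Where does the pyrazine ring end up? The ring that moved stays on Pd2 at the end, side-on through C1 and its neighbour.

Now I want the shape at the three points. I follow the new bond first. C1-C5 moves from 2.67 Å in the starting form to 1.89 Å at the top of the barrier and to 1.51 Å in the final form. Then I go to the bonds around the metal. In the starting form Pd2-C1 is 2.00 Å, at the top of the barrier 2.12 Å. Pd2-C5 is 2.39 Å in the starting form, 2.31 Å at the top of the barrier and 2.69 Å in the final form. Pd2-C3 is 2.07 Å at the top of the barrier and 2.03 Å in the final form. The old alkene link comes next. C3-C5 measures 1.43 Å at the top of the barrier, against 1.35 Å in the starting form and 1.52 Å in the final form. I also check the angle at the metal. In the starting form the angle C1-Pd2-C3 is 106°, at the top of the barrier 87°. The two remaining ligands still need a look. At the top of the barrier Pd2-P6 measures 2.39 Å; it is 2.32 Å in the starting form and 2.45 Å in the final form. Pd2-Br4 is 2.54 Å in the starting form, 2.48 Å at the top of the barrier and 2.44 Å in the final form.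

Now I turn to the energies. OrbMol v2 imitates ωB97M-V/def2-TZVPD, and a small network trained at that level on similar steps corrected its electronic energies. I take the values in order. Barriers count from the first minimum, as gas-phase electronic energy. My opening question gets its answer here: I read a climb of 16.9 kcal/mol to the saddle point. The barrier rests on a single starting conformer. The second minimum sits 1.0 kcal/mol below the first. I note one last value, a return barrier of 17.9 kcal/mol. The other steps of the cycle were left out.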